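For the step `C#[C:4]/[C:9](=[CH:7]/O)[NH2:8]>>C#[C:4][CH:7](O)[C-:9]=[NH2+:8]`, which bonds change, what barrier do two kinds of calculation give for it, and what is to be allowed for on a next step of its class? As drawn, the reactant `C#[C:4]/[C:9]([NH2:8])=[CH:7]/O` is a neutral open chain with a carbon-carbon double bond between C9 and C7. Besides that double bond, C9 carries two groups: the amino group, whose nitrogen N8 bears two hydrogens, and the ethynyl group, attached through its inner carbon C4. C7 carries a hydroxyl group and one hydrogen. The end carbon of the ethynyl group bears a hydrogen and has no label, and its triple bond to C4 stands unchanged on both sides of the arrow. By its class are meant the steps of two public data sets, computed anew, that share its pattern of bonds formed, broken and changed in order between the same elements. In this step C7-C4 forms and C9-C4 breaks, so the ethynyl group passes from C9 to the neighbouring C7. The hydroxyl group and the hydrogen on C7 stay in place, as do the two hydrogens on N8, and no hydrogen changes its atom. In the same step C9-C7 drops to a single bond and C9-N8 rises to a double bond. At the saddle point C4, C7 and C9 form a three-membered ring, and C9-N8 lies outside that ring. In the product `C#[C:4][CH:7](O)[C-:9]=[NH2+:8]`, C7 is a saturated carbon bearing the ethynyl group, the hydroxyl group, one hydrogen and C9. C9 now has just two neighbours, C7 and N8, and is drawn with a formal negative charge, while N8 is drawn with a formal positive charge, and the molecule as a whole is neutral. Counted from the minimum at the reactant end of the path: electronic energies, gas phase, geometries from B3LYP-D3(BJ)/def2-SVP throughout. The barrier of this step: 62.9 kcal/mol at M06-2X/def2-TZVP; 63.4 kcal/mol at ωB97M-V/def2-TZVP; the move, +0.5 kcal/mol. The class's own record, 116 steps computed alike: a median move of -0.3 kcal/mol, eight of ten from -1.1 kcal/mol to +0.6 kcal/mol: this step lies inside that span. The class's median move, -0.3 kcal/mol, is small: what counts on a next step of this class computed alike is the allowance: the barrier at M06-2X/def2-TZVP with the median added came within 0.9 kcal/mol of the barrier at ωB97M-V/def2-TZVP in eight of ten or more of these steps. For this step too the sum came within the allowance: 62.6 kcal/mol, 0.8 kcal/mol from its barrier at ωB97M-V/def2-TZVP; without the median added the miss is 0.5 kcal/mol; this step is one of the 116 steps counted.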